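Notes on this step, starting from the drawing. The reactant `C[C@@:3]1(c2ccc([N+](=O)[O-])cc2)[CH2:9][C:5](=O)[O:7]1` is a four-membered cyclic ester. C3 carries a methyl and a para-nitrophenyl group, and it is also joined to the ring oxygen O7 and the ring methylene C9. C5 is the carbonyl carbon, linking C9 to O7. Two bonds break, C9-C3 and O7-C5. C3-O7 rises to a double bond, and C9-C5 rises to a double bond as well. The pieces that leave are the ketone `CC(=O)c1ccc([N+](=O)[O-])cc1` and ketene `C=C=O`.

From the structures one would expect a four-electron pericyclic cycloreversion, forbidden in the suprafacial sense. The forecaster reasoned that the step would therefore need a polar transition state with cationic character at C3. It thought the methyl and aryl groups should support that character. It also argued that the para-nitro group would work against them and push the barrier up. Opening the four-membered ring and making two double bonds, a carbonyl and ketene's C=C, should pay for the two bonds lost. The forecaster judged that forming ketene would keep the gain modest and that conjugation of the new ketone with the nitroaryl ring would add some stabilisation. The products were expected to end up below the reactant.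

Now the energies, and first the convention for these notes: unless something else is named, an energy here is an electronic energy at ωB97M-V/def2-TZVP on geometries from B3LYP-D3(BJ)/def2-SVP in the gas phase, and a barrier is counted from the reactant at its lowest located minimum. The climb from reactant to saddle point comes out as a 54.9 kcal/mol barrier in electronic energy above the reactant at its lowest located minimum at ωB97M-V/def2-TZVP//B3LYP-D3(BJ)/def2-SVP in the gas phase. The blind forecast of 44.0 kcal/mol for the barrier in electronic energy above the reactant at its lowest located minimum at ωB97M-V/def2-TZVP//B3LYP-D3(BJ)/def2-SVP in the gas phase came out 10.9 kcal/mol too low.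

Next, the two ends of the step. The calculation has a reaction energy of 27.4 kcal/mol in electronic energy between the separate, relaxed molecules of the two sides at ωB97M-V/def2-TZVP//B3LYP-D3(BJ)/def2-SVP in the gas phase. The blind forecast of -4.0 kcal/mol for the reaction energy in electronic energy between the separate, relaxed molecules of the two sides at ωB97M-V/def2-TZVP//B3LYP-D3(BJ)/def2-SVP in the gas phase came out 31.4 kcal/mol too low.

Back to the saddle point, this time across levels. With the saddle point and the minima on both sides kept as optimised at B3LYP-D3(BJ)/def2-SVP, the barrier in electronic energy above the reactant at its lowest located minimum in the gas phase comes to 48.0 kcal/mol at B3LYP-D3(BJ)/def2-SVP, 54.2 kcal/mol at M06-2X/6-311+G(d,p), 56.2 kcal/mol at ωB97X-D/6-311+G(d,p) and 54.9 kcal/mol at ωB97M-V/def2-TZVP. Setting each against the geometry's own level, going from B3LYP-D3(BJ)/def2-SVP to M06-2X/6-311+G(d,p)//B3LYP-D3(BJ)/def2-SVP, in electronic energy in the gas phase, raises the barrier, counted from the reactant at its lowest located minimum, by 6.3 kcal/mol. Likewise, going from B3LYP-D3(BJ)/def2-SVP to ωB97X-D/6-311+G(d,p)//B3LYP-D3(BJ)/def2-SVP, in electronic energy in the gas phase, raises the barrier, counted from the reactant at its lowest located minimum, by 8.2 kcal/mol.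

Continuum solvent goes last in these notes. Going from the gas phase to a conductor-like polarizable continuum model of acetonitrile at B3LYP-D3(BJ)/def2-SVP, in electronic energy, moves the barrier, counted from the reactant at its lowest located minimum, by 0.4 kcal/mol, which counts as about the same. Then, going from the gas phase to the SMD (solvation model based on density) continuum model of acetonitrile at B3LYP-D3(BJ)/def2-SVP, in electronic energy, moves the barrier, counted from the reactant at its lowest located minimum, by 0.8 kcal/mol, which counts as about the same. Next, going from the gas phase to a conductor-like polarizable continuum model of toluene at B3LYP-D3(BJ)/def2-SVP, in electronic energy, moves the barrier, counted from the reactant at its lowest located minimum, by 0.3 kcal/mol, which counts as about the same. Finally, going from the gas phase to the SMD (solvation model based on density) continuum model of toluene at B3LYP-D3(BJ)/def2-SVP, in electronic energy, moves the barrier, counted from the reactant at its lowest located minimum, by 0.7 kcal/mol, which counts as about the same.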